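Start with the drawing: `COC(=O)C[C:9]([C-:2](C#N)[N+:1](C(C)C)=[CH2:7])=[O:5]>>COC(=O)C[C:9]1=[C:2](C#N)[N:1](C(C)C)[CH2:7][O:5]1`. C2 carries the formal minus charge and the cyano group, and it is bonded to both N1 and C9. C9 is a carbonyl carbon: it holds O5 and, on its other side, a methylene that carries the ester group. N1 has the formal plus charge, the isopropyl group and the double bond to C7, a methylene end. As drawn, from left to right, this step is a ring closure of an acyl azomethine ylide to a 4-oxazoline. C7-O5 is the new bond. The product as drawn has a five-membered ring and no formal charges. In the same step, N1-C7 drops to a single bond, C9-O5 drops to a single bond and C2-C9 rises to a double bond.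

The saddle point and the minima on both sides were optimised at B3LYP-D3(BJ)/def2-SVP in the gas phase. Every other level below is a single point on those structures. Open questions: how high is the saddle point, how much energy separates the two ends, and how far do those numbers differ from level to level?

Unless something else is named, an energy here is an electronic energy at B3LYP-D3(BJ)/def2-SVP in the gas phase and a barrier is counted from the reactant at its lowest located minimum. At the geometry's own level, the closure has a barrier that comes to 7.5 kcal/mol in electronic energy above the reactant at its lowest located minimum at B3LYP-D3(BJ)/def2-SVP in the gas phase. The balance of the step is a reaction energy of -3.5 kcal/mol in electronic energy between the reactant and the product, each at its lowest located minimum at B3LYP-D3(BJ)/def2-SVP in the gas phase.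

Next, one basis set for another: the closure now has a barrier that comes to 6.5 kcal/mol in electronic energy above the reactant at its lowest located minimum at B3LYP-D3(BJ)/6-31G(d)//B3LYP-D3(BJ)/def2-SVP in the gas phase. Reactant to product comes to a reaction energy of -4.7 kcal/mol in electronic energy between the reactant and the product, each at its lowest located minimum at B3LYP-D3(BJ)/6-31G(d)//B3LYP-D3(BJ)/def2-SVP in the gas phase. In electronic energy in the gas phase, the change from B3LYP-D3(BJ)/def2-SVP to B3LYP-D3(BJ)/6-31G(d)//B3LYP-D3(BJ)/def2-SVP moves the barrier, counted from the reactant at its lowest located minimum, by 1.0 kcal/mol: the two values count as about the same.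

Same basis set, dispersion term removed: here the closure has a barrier that comes to 8.1 kcal/mol in electronic energy above the reactant at its lowest located minimum at B3LYP/6-31G(d)//B3LYP-D3(BJ)/def2-SVP in the gas phase. The step as a whole comes out with a reaction energy of -6.0 kcal/mol in electronic energy between the reactant and the product, each at its lowest located minimum at B3LYP/6-31G(d)//B3LYP-D3(BJ)/def2-SVP in the gas phase. In electronic energy in the gas phase, the change from B3LYP-D3(BJ)/def2-SVP to B3LYP/6-31G(d)//B3LYP-D3(BJ)/def2-SVP moves the barrier, counted from the reactant at its lowest located minimum, by 0.6 kcal/mol: the two values count as about the same.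

Now a different functional and a different basis set at once, which puts the closure at a barrier that comes to 9.2 kcal/mol in electronic energy above the reactant at its lowest located minimum at M06-2X/def2-TZVP//B3LYP-D3(BJ)/def2-SVP in the gas phase. The two ends are linked by a reaction energy of -7.8 kcal/mol in electronic energy between the reactant and the product, each at its lowest located minimum at M06-2X/def2-TZVP//B3LYP-D3(BJ)/def2-SVP in the gas phase. In electronic energy in the gas phase, the change from B3LYP-D3(BJ)/def2-SVP to M06-2X/def2-TZVP//B3LYP-D3(BJ)/def2-SVP raises the barrier, counted from the reactant at its lowest located minimum, by 1.7 kcal/mol.

Last, another functional on that basis set: the closure has a barrier that comes to 7.6 kcal/mol in electronic energy above the reactant at its lowest located minimum at ωB97X-D/def2-TZVP//B3LYP-D3(BJ)/def2-SVP in the gas phase. For the step overall, the entry is a reaction energy of -8.1 kcal/mol in electronic energy between the reactant and the product, each at its lowest located minimum at ωB97X-D/def2-TZVP//B3LYP-D3(BJ)/def2-SVP in the gas phase. In electronic energy in the gas phase, the change from B3LYP-D3(BJ)/def2-SVP to ωB97X-D/def2-TZVP//B3LYP-D3(BJ)/def2-SVP moves the barrier, counted from the reactant at its lowest located minimum, by 0.1 kcal/mol: the two values count as about the same.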